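Both structures carry their distinguishing group on the same carbon of the same triene chain. The fluoro member reacts as `F/[C:2]([CH:6]=[CH2:3])=[CH:7]/[CH:5]=[CH:8]\[CH3:1]>>F[C:2](=[CH:6]/[CH3:3])/[CH:7]=[CH:5]\[CH:8]=[CH2:1]`, with a fluorine on C2; the ethoxycarbonyl member reacts as `CCOC(=O)/[C:2]([CH:6]=[CH2:3])=[CH:7]/[CH:5]=[CH:8]\[CH3:1]>>CCOC(=O)[C:2](=[CH:6]/[CH3:3])/[CH:7]=[CH:5]\[CH:8]=[CH2:1]`, with the ester group on C2. Read from the methyl end, the chain runs C1, C8, C5, C7, C2, C6, C3, seven carbons. H1 leaves the methyl carbon C1 and lands on the methylene end C3: H1-C1 breaks and H1-C3 forms. Along the chain the double bonds shift: C1-C8, C5-C7 and C2-C6 each rise to a double bond, while C8-C5, C7-C2 and C6-C3 each drop to a single bond. The varied group stands on neither carbon that exchanges the hydrogen. Its carbon, C2, is bonded to C6, which is bonded to C3, and C2 takes part in two of the bonds that change order.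

The forecaster pictured a delocalized array over all seven carbons at the transition state. It reasoned that a group on C2 would feel that transition state strongly. The forecaster expected the carbonyl to accept density from C2 at the transition state and to lower the barrier that way. The forecaster thought fluorine would be a poor conjugating partner that would withdraw electrons through the bonds and destabilize that centre. The forecaster concluded that the fluoro member would have the higher barrier and the ethoxycarbonyl member the lower one, with a clear margin between them.

Energies are given in electronic energy at ωB97M-V/def2-TZVP//B3LYP-D3(BJ)/def2-SVP in the gas phase, unless something else is named, and a barrier is counted from the reactant at its lowest located minimum. On the order of the two barriers, the blind forecast that the ethoxycarbonyl member would have the lower barrier holds: the barrier in electronic energy above the reactant at its lowest located minimum at ωB97M-V/def2-TZVP//B3LYP-D3(BJ)/def2-SVP in the gas phase for the fluoro member, 28.9 kcal/mol, is higher than that for the ethoxycarbonyl member, 25.8 kcal/mol. The blind forecast of 2.0 kcal/mol for the gap by which the ethoxycarbonyl member would lie below the other, both barriers taken in electronic energy above the reactant at its lowest located minimum at ωB97M-V/def2-TZVP//B3LYP-D3(BJ)/def2-SVP in the gas phase, came out 1.1 kcal/mol too small, which counts as a hit. In the calculation, the barrier in electronic energy above the reactant at its lowest located minimum at ωB97M-V/def2-TZVP//B3LYP-D3(BJ)/def2-SVP in the gas phase of the fluoro member lies 3.1 kcal/mol above that of the ethoxycarbonyl member.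

What remains is the hydrogen between C1 and C3 at each transition state. H1-C3 at the transition state of the fluoro member, 1.37 Å, and H1-C1, 1.37 Å, are about the same. H1-C3 at the transition state of the ethoxycarbonyl member, 1.37 Å, and H1-C1, 1.37 Å, are about the same. How far each bond has come needs a measure: by bond order is meant the Wiberg bond order in the IAO basis, at B3LYP-D3(BJ)/def2-SVP. On that measure, at the transition state of the fluoro member, H1-C1 and H1-C3 are about equally far along. Likewise, at the transition state of the ethoxycarbonyl member, H1-C1 and H1-C3 are about equally far along. Across the pair, the two members are about the same in the H1-C3 distance, the H1-C1 distance, the share of its change in bond order that H1-C3 has made and the share of its change in bond order that H1-C1 has made, all at the transition state. As to the position of the saddle point along the path, the transition state is central in both members.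

The end of the step comes next: the reaction energy in electronic energy between the separate, relaxed molecules of the two sides at ωB97M-V/def2-TZVP//B3LYP-D3(BJ)/def2-SVP in the gas phase for the ethoxycarbonyl member, -2.1 kcal/mol, is lower than that for the fluoro member, 1.4 kcal/mol. Finally, with the geometry's own level, the barrier in electronic energy above the reactant at its lowest located minimum at B3LYP-D3(BJ)/def2-SVP in the gas phase for the fluoro member, 23.3 kcal/mol, is higher than that for the ethoxycarbonyl member, 20.7 kcal/mol.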